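In `C[Se@@:6](=[O:1])[CH2:5]/[CH:8]=[CH:9]/c1ccccc1F>>C[Se:6][O:1][C@@H:9](c1ccccc1F)[CH:8]=[CH2:5]`, the selenium atom Se6 of the reactant carries three groups: a methyl group, the oxygen O1, drawn doubly bonded to it, and the methylene carbon C5. C5 is joined to C8, and C8 is drawn with an (E) double bond to C9. C9 bears one hydrogen and a fluorophenyl ring, with the fluorine on the ring carbon next to the one attached to C9. The reactant is an open chain, and the benzene ring is its only ring. The reaction takes one molecule to one molecule, and the three-carbon chain changes its partner from selenium to oxygen. C9-O1 forms, joining the oxygen to the aryl-bearing end of the chain, and C5-Se6 breaks, detaching selenium from the methylene end. In the same step, C8-C5 rises to a double bond, while C9-C8 and Se6-O1 each drop to a single bond. At the transition state, the reacting atoms O1, Se6, C5, C8 and C9 form a ring of five atoms. In the product, C9 is a new stereocentre bearing O1, C5 is a terminal methylene, and Se6 bears the methyl group and O1 alone.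

As drawn, this reaction is a [2,3]-sigmatropic rearrangement of an allylic sulfoxide or selenoxide (the Mislow-Evans type); a card (a summary in numbers, counted over reactions of one class) of that class is counted over 33 such reactions that we have computed ourselves; they all start from allyl methyl selenoxide, or an allyl methyl selenoxide with a group on the middle carbon or an (E) group on the far end carbon of the allyl part. The setting: electronic energy, ωB97M-V/def2-TZVP//B3LYP-D3(BJ)/def2-SVP, the gas phase; a barrier is measured from the minimum at the reactant end of the path. Half of the card's barriers lie under 16.5 kcal/mol, half over it; the middle eight tenths reach from 14.9 kcal/mol to 19.0 kcal/mol. The card checks itself: one member is left out and estimated by the median of the rest, and so each in turn; the mean miss is 1.3 kcal/mol, and 82% of the members are met within two kcal/mol. Left out in its turn, this reaction is given 16.6 kcal/mol. For this reaction the calculation gives a barrier of 16.3 kcal/mol. Held against the range that eight in ten of the card's barriers fill, this barrier lies inside it. 0.3 kcal/mol too high: so the estimate came out, a miss smaller than the card's mean error of 1.3 kcal/mol. At the saddle point, eight of ten of the card's reactions show C9-O1 at 2.06 Å to 2.15 Å; estimate 2.12 Å, calculation 2.11 Å; eight of ten of the card's reactions show C5-Se6 at 2.42 Å to 2.60 Å; estimate 2.50 Å, calculation 2.61 Å.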